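`COC/[CH:2]=[CH:6]/[CH2:1][O:7][C:4](N(C)C)=[S:5]`

The bonds at issue are S5-C2, which has to be made, and O7-C1, which has to be broken, in `COC/[CH:2]=[CH:6]/[CH2:1][O:7][C:4](N(C)C)=[S:5]>>COC[C@H:2]([CH:6]=[CH2:1])[S:5][C:4](N(C)C)=[O:7]`.

As drawn, from left to right, this step is a [3,3] rearrangement of an O-allylic thiono compound to the S-allylic thiolo compound, drawn as one step.

Read from the left, C1 is a methylene carbon holding O7, and C6 and C2 are the two alkene carbons, with the methoxymethyl group on C2. O7 is bonded to C4, which also carries a dimethylamino group and is joined to S5 through a double bond. The two named bonds do not change alone in the drawing: C4-O7 rises to a double bond, S5-C4 drops to a single bond, C1-C6 rises to a double bond and C6-C2 drops to a single bond. S5 ends up on C2, the carbon with the methoxymethyl group, and C1 becomes the methylene end of a vinyl group.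

Three questions are open. Does the path pass through an intermediate? Which of the two named bonds has changed further at the saddle point? How high is the barrier, and where does the step end?

The reacting atoms C1, C6, C2, S5, C4 and O7 form a ring of six atoms at the transition state, and its shape is a chair. The path runs in one stage. The saddle point shows S5-C2 at 2.62 Å and O7-C1 at 1.93 Å at the transition state. The breaking bond starts out as O7-C1 measuring 1.44 Å at the reactant end of the path, and the forming bond arrives at S5-C2 measuring 1.85 Å at the product end of the path.

Progress along the path can be put in terms of bond orders, and the bond orders are of Wiberg's kind, in the IAO basis and the charges are IAO charges, at B3LYP-D3(BJ)/def2-SVP. In the calculation, S5-C2 has made 30% of its change in bond order at the transition state, and O7-C1 has made 56% of its change in bond order. O7-C1 is further along than S5-C2 at the transition state, and along the path O7-C1 changes before S5-C2. The two forming and breaking bonds have made 43% of their change in bond order on average at the transition state, with a synchronicity of 0.70 at the transition state. The saddle point is central.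

The remaining ring bonds on the heteroatom side stand at a bond order of 1.36 for C4-O7 at the transition state and a bond order of 1.25 for S5-C4. On the carbon side the saddle point has a bond order of 1.39 for C1-C6 and a bond order of 1.51 for C6-C2.

Does negative charge gather on O7 as its bond to C1 is lost? The calculation places a charge of -0.33 e on O7 at the reactant end of the path and a charge of -0.44 e on O7 at the transition state.

Now the energy of the climb. What follows is electronic energy with zero-point energy at ωB97M-V/def2-TZVP on geometries from B3LYP-D3(BJ)/def2-SVP in the gas phase, with each barrier counted from the minimum at the reactant end of the path, wherever nothing else is named. In the calculation, keeping the structures of the saddle point and of the minima on both sides as B3LYP-D3(BJ)/def2-SVP gave them, the barrier in electronic energy with zero-point energy above the minimum at the reactant end of the path in the gas phase is 26.3 kcal/mol at B3LYP-D3(BJ)/def2-SVP, 28.0 kcal/mol at B3LYP/6-31G(d), 24.8 kcal/mol at B3LYP-D3(BJ)/def2-TZVP, 34.4 kcal/mol at M06-2X/6-31G(d) and 32.2 kcal/mol at ωB97M-V/def2-TZVP.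

Does a continuum medium alter the climb? The barrier, counted from the reactant at its lowest located minimum, moves by 0.8 kcal/mol on the way from the gas phase into the SMD (solvation model based on density) continuum model of acetonitrile, at B3LYP-D3(BJ)/def2-SVP, in electronic energy: the two values count as about the same.

The step ends with a reaction energy of -10.0 kcal/mol between the minima at the two ends of the path, in electronic energy with zero-point energy at ωB97M-V/def2-TZVP//B3LYP-D3(BJ)/def2-SVP in the gas phase.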